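On seeing `C[N:1](C)Cc1ccccc1Cl.N#C[CH2:9][Br:4]>>C[N+:1](C)(Cc1ccccc1Cl)[CH2:9]C#N.[Br-:4]`, the forecaster reasoned that the nitrogen N1 should attack the methylene carbon C9 and displace bromide in one bimolecular substitution. The step drawn here, read from left to right, is a Menshutkin reaction (an amine with an alkyl halide). Partner A is `C[N:1](C)Cc1ccccc1Cl`, which bears N1, and partner B is `N#C[CH2:9][Br:4]`, which bears Br4 and C9. In partner A, N1 bears two methyl groups and a benzyl group, and the ring of that benzyl group carries chlorine at the position next to the benzylic carbon. In partner B, C9 is a methylene carbon joined to a cyano group and to Br4. N1-C9 forms and C9-Br4 breaks. The nitrogen of the product bears four carbon substituents and a positive formal charge, and Br4 stands alone as bromide.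

The forecaster judged that the lone pair on N1 should stay available for attack. It thought the chlorobenzyl arm would make the approach to C9 a little harder. The forecaster reasoned that the cyano group next to C9 should pull electron density from that carbon and make it more electrophilic. It expected the cyano pi system to help the transition state through conjugation at C9. The forecaster thought that bromide would be a good leaving group. Charge should separate along the path, and the polar medium should then favour the transition state over the neutral complex. On balance the forecaster concluded that the activated carbon and the good leaving group would keep the barrier down. For the geometry the forecaster pictured a stretched C9-Br4 bond and an N1-C9 bond still longer than in the product. The forecaster reasoned that a good neutral amine and an activated electrophile would place the transition state midway along the path. With charge already developing, it concluded that the transition state would be central.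

In the calculation, barriers are counted from the complex of the two partners; the geometries were optimised in that medium too; unless something else is named they are given in free energy (harmonic, 1 atm), in a conductor-like polarizable continuum model of acetonitrile, at B3LYP-D3(BJ)/def2-TZVP//B3LYP-D3(BJ)/ma-def2-SVP (with p functions on hydrogen). Partner A has the HOMO of partner A at -6.0 eV at B3LYP-D3(BJ)/ma-def2-SVP (with p functions on hydrogen) and the LUMO of partner A at -0.8 eV at B3LYP-D3(BJ)/ma-def2-SVP (with p functions on hydrogen). Partner B has the HOMO of partner B at -8.3 eV at B3LYP-D3(BJ)/ma-def2-SVP (with p functions on hydrogen) and the LUMO of partner B at -1.8 eV at B3LYP-D3(BJ)/ma-def2-SVP (with p functions on hydrogen). The gap from the HOMO of partner B to the LUMO of partner A at B3LYP-D3(BJ)/ma-def2-SVP (with p functions on hydrogen), 7.4 eV, is larger than the gap from the HOMO of partner A to the LUMO of partner B at B3LYP-D3(BJ)/ma-def2-SVP (with p functions on hydrogen), 4.1 eV. For the bonds and atoms along the path, charges are IAO charges and bond orders are Wiberg bond orders in the IAO basis, at B3LYP-D3(BJ)/ma-def2-SVP (with p functions on hydrogen).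

How do the two bonds change along the path? Along the path the bonds change in one stage. The saddle point carries a single imaginary frequency of 431i cm-1. Within that mode, N1-C9 makes up 56% of the stretching of the two forming and breaking bonds in the imaginary mode, and C9-Br4 makes up 44% of the stretching of the two forming and breaking bonds in the imaginary mode.

The forming bond is anchored by an N1-C9 distance of 1.51 Å at the product end of the path. At the saddle point the optimised structure has an N1-C9 distance of 2.24 Å at the transition state. The forecast of 2.10 Å for N1-C9 was 0.14 Å too short, which counts as a hit. The breaking bond starts from a C9-Br4 distance of 1.99 Å at the reactant end of the path. The saddle point has a C9-Br4 distance of 2.40 Å at the transition state. The forecast of 2.45 Å for C9-Br4 was 0.05 Å too long, which counts as a hit.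

The atoms of the reacting centre come next. N1 shows a charge of -0.23 e on N1 at the reactant end of the path and then a charge of -0.11 e on N1 at the transition state. C9 pairs a charge of -0.29 e on C9 at the reactant end of the path with a charge of -0.19 e on C9 at the transition state. Br4 carries a charge of -0.07 e on Br4 at the reactant end of the path, and then a charge of -0.48 e on Br4 at the transition state.

The electrons shared across the reacting centre can be counted as well. The saddle point holds a bond order of 0.30 for N1-C9 beside a bond order of 0.52 for C9-Br4. N1-C9 stands at 31% of its change in bond order, and C9-Br4 stands at 46% of its change in bond order. On average the two forming and breaking bonds stand at 38% of their change in bond order. On the position of the saddle point along the path, the blind forecast that the transition state would be central does not hold: the transition state is early.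

What remains is the energy. Over the whole step the calculation gives a reaction energy of -16.9 kcal/mol in free energy (harmonic, 1 atm) between the minima at the two ends of the path at B3LYP-D3(BJ)/def2-TZVP//B3LYP-D3(BJ)/ma-def2-SVP (with p functions on hydrogen) in a conductor-like polarizable continuum model of acetonitrile. The crossing of the saddle point requires a barrier of 10.6 kcal/mol in free energy (harmonic, 1 atm) above the complex of the two partners at B3LYP-D3(BJ)/def2-TZVP//B3LYP-D3(BJ)/ma-def2-SVP (with p functions on hydrogen) in a conductor-like polarizable continuum model of acetonitrile. The blind forecast of 17.0 kcal/mol for the barrier in free energy (harmonic, 1 atm) above the complex of the two partners at B3LYP-D3(BJ)/def2-TZVP//B3LYP-D3(BJ)/ma-def2-SVP (with p functions on hydrogen) in a conductor-like polarizable continuum model of acetonitrile was 6.4 kcal/mol too high.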